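In `[CH2:2]=[O+:5][O-:1].COC(=O)[C:9]1=[CH:7]CCC1=O>>COC(=O)[C@@:9]12C(=O)CC[C@@H:7]1[CH2:2][O:5][O:1]2` the ring carbon C9 carries a methyl ester group and stands next to the ring ketone carbon, while its double-bond partner C7 carries one hydrogen. As drawn, from left to right, this step is a 1,3-dipolar cycloaddition of a carbonyl oxide to an alkene. The alkene partner, `COC(=O)C1=CCCC1=O`, is a cyclopentenone with a methyl ester: its five-membered ring holds the ketone carbon and two methylene carbons besides the two alkene carbons. The carbonyl oxide `[CH2:2]=[O+:5][O-:1]` is a chain of three atoms: the methylene carbon C2, the central O5 with a formal plus charge, and the terminal O1 with a formal minus charge. On the product side stands one molecule, `COC(=O)[C@@:9]12C(=O)CC[C@@H:7]1[CH2:2][O:5][O:1]2`, with no formal charges. C2-C7 forms between the methylene end and the alkene carbon that bears hydrogen, and O1-C9 forms between the terminal oxygen and the carbon that bears the ester group. C7-C9 drops to a single bond, and C2-O5 drops to a single bond. The product is a bicycle: a five-membered peroxide ring shares one bond with a cyclopentanone. C9 is now bonded to O1, C7, the ester carbon and the ketone carbon, and C7 is bonded to C2 and its hydrogen besides its two ring neighbours. Both levels are run on one set of geometries, from B3LYP-D3(BJ)/def2-SVP; the energies are electronic, in the gas phase; each reaction energy is taken between the separate, relaxed molecules of the two sides. For this step the calculation gives a reaction energy of -58.6 kcal/mol at B3LYP-D3(BJ)/def2-SVP and of -62.8 kcal/mol at ωB97M-V/def2-TZVP; the shift is -4.2 kcal/mol. Over 241 counted steps of this class, the median shift is -4.2 kcal/mol and eight of ten fall between -5.1 kcal/mol and -3.0 kcal/mol; not among those counted, this step lies inside that span. With a further step of this class in hand, the class's rule gives its reaction energy at ωB97M-V/def2-TZVP as the one at B3LYP-D3(BJ)/def2-SVP less 4.2 kcal/mol; the margin is 1.2 kcal/mol, as far as that span reaches from the median; it is the shift's spread that the margin measures: how near either level comes to the true value is another matter. On this step -58.6 kcal/mol less 4.2 kcal/mol gives -62.8 kcal/mol, which is the value computed at ωB97M-V/def2-TZVP to the tenth.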